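In `FC(F)(F)[C:9]#[N+:7][N-:4]c1ccccc1.Cl[C:1]#[CH:2]>>FC(F)(F)[c:9]1[n:7][n:4](-c2ccccc2)[cH:2][c:1]1Cl` two bonds have to be made: C9-C1 and N4-C2. No atom leaves, and the drawing shows no bond that breaks. C9 carries the trifluoromethyl group and is triply bonded to N7, and N7 is bonded to N4, which carries the phenyl ring. N7 bears the formal positive charge and N4 the formal negative charge. In the other molecule a triple bond joins C1, which bears chlorine, to C2, which bears hydrogen. The new bonds tie C9 to C1 and N4 to C2, so a ring of five atoms closes in the product: C9, N7, N4, C2 and C1. As drawn, from left to right, this step is a 1,3-dipolar cycloaddition of a nitrile imine to an alkyne. The saddle point and the minima on both sides were optimised at B3LYP-D3(BJ)/def2-SVP, and at that saddle point the reacting atoms form a ring of five atoms. Every other level named below is a single point on these geometries. How high does the saddle point stand above the two separated molecules, how much energy separates the two sides of the step, and how far do these numbers differ from level to level?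

The setting, unless another is named: electronic energy, B3LYP-D3(BJ)/def2-SVP, the gas phase, with a barrier measured from the separated molecules. The calculation arrives at a barrier that comes to 5.9 kcal/mol in electronic energy above the separated molecules at B3LYP-D3(BJ)/def2-SVP in the gas phase. Beside this barrier stands a -115.0 kcal/mol reaction energy in electronic energy between the separate, relaxed molecules of the two sides at B3LYP-D3(BJ)/def2-SVP in the gas phase.

A first single point keeps the same functional on a new basis set, and its result is a barrier that comes to 8.3 kcal/mol in electronic energy above the separated molecules at B3LYP-D3(BJ)/def2-TZVP//B3LYP-D3(BJ)/def2-SVP in the gas phase. The two sides of the step are then separated by a -107.3 kcal/mol reaction energy in electronic energy between the separate, relaxed molecules of the two sides at B3LYP-D3(BJ)/def2-TZVP//B3LYP-D3(BJ)/def2-SVP in the gas phase. In terms of the shift, from B3LYP-D3(BJ)/def2-SVP to B3LYP-D3(BJ)/def2-TZVP//B3LYP-D3(BJ)/def2-SVP the barrier, counted from the separated molecules, rises by 2.4 kcal/mol; both barriers are in electronic energy in the gas phase.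

The next single point returns to the original basis set with a new functional, and it yields a barrier that comes to 5.9 kcal/mol in electronic energy above the separated molecules at PBE0-D3(BJ)/def2-SVP//B3LYP-D3(BJ)/def2-SVP in the gas phase. Its counterpart for the two sides is a -125.6 kcal/mol reaction energy in electronic energy between the separate, relaxed molecules of the two sides at PBE0-D3(BJ)/def2-SVP//B3LYP-D3(BJ)/def2-SVP in the gas phase. From B3LYP-D3(BJ)/def2-SVP to PBE0-D3(BJ)/def2-SVP//B3LYP-D3(BJ)/def2-SVP the barrier, counted from the separated molecules, moves by 0.0 kcal/mol: the two values count as about the same; both barriers are in electronic energy in the gas phase.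

Three further single points share one other functional and differ in basis set. The first of them has a barrier that comes to 8.0 kcal/mol in electronic energy above the separated molecules at M06-2X/6-31G(d)//B3LYP-D3(BJ)/def2-SVP in the gas phase, paired with a -122.6 kcal/mol reaction energy in electronic energy between the separate, relaxed molecules of the two sides at M06-2X/6-31G(d)//B3LYP-D3(BJ)/def2-SVP in the gas phase. From B3LYP-D3(BJ)/def2-SVP to M06-2X/6-31G(d)//B3LYP-D3(BJ)/def2-SVP the barrier, counted from the separated molecules, rises by 2.1 kcal/mol; both barriers are in electronic energy in the gas phase. The second of the three has a barrier that comes to 9.2 kcal/mol in electronic energy above the separated molecules at M06-2X/6-311+G(d,p)//B3LYP-D3(BJ)/def2-SVP in the gas phase. For the two sides it has a -117.3 kcal/mol reaction energy in electronic energy between the separate, relaxed molecules of the two sides at M06-2X/6-311+G(d,p)//B3LYP-D3(BJ)/def2-SVP in the gas phase. From B3LYP-D3(BJ)/def2-SVP to M06-2X/6-311+G(d,p)//B3LYP-D3(BJ)/def2-SVP the barrier, counted from the separated molecules, rises by 3.3 kcal/mol; both barriers are in electronic energy in the gas phase. The third has a barrier that comes to 11.7 kcal/mol in electronic energy above the separated molecules at M06-2X/def2-TZVP//B3LYP-D3(BJ)/def2-SVP in the gas phase. Its entry for the two sides is a -114.0 kcal/mol reaction energy in electronic energy between the separate, relaxed molecules of the two sides at M06-2X/def2-TZVP//B3LYP-D3(BJ)/def2-SVP in the gas phase. From B3LYP-D3(BJ)/def2-SVP to M06-2X/def2-TZVP//B3LYP-D3(BJ)/def2-SVP the barrier, counted from the separated molecules, rises by 5.8 kcal/mol; both barriers are in electronic energy in the gas phase.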